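How does the allyl group of `[CH2:5]=[CH:11][CH2:9][O:1][c:3]1cc[cH:6][c:2](-c2ccc(Cl)cc2)[cH:7]1` end up on the ring in `C=CC[C@H]1C(=O)C=CC=C1c1ccc(Cl)cc1`, and how high is the way there?

Start with what is drawn. O1 sits on the ring carbon C3 and carries the allyl chain, whose atoms run C9, C11, C5, with the double bond between C11 and C5. C7 is the ring carbon between C3 and C2, and it still carries its hydrogen. C2 bears the chlorophenyl group, and its other ring neighbour is C6. None of the changing bonds lies in the chlorophenyl ring.

Now compare the product. C7-C5 forms and O1-C9 breaks, so the terminal carbon of the allyl chain now stands on the ring. The end of the chain that was bound to oxygen becomes one end of the new double bond: C9-C11 rises to a double bond, and C11-C5 drops to a single bond. In the ring, C3-O1 rises to a double bond and C6-C2 rises to a double bond, while C7-C3 and C2-C7 each drop to a single bond. Follow the atoms round: O1 to C9, C9 to C11, C11 to C5, across to C7, on to C3 and back to O1. In the transition state these six atoms make up a chair, with C2-C7 and C6-C2 outside that ring.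

Here is what a forecaster expected from the structures alone. The forecaster reasoned that the chlorophenyl group would leave the mechanism unchanged. The step should then behave like the parent case, with a barrier set mainly by the ring giving up its aromatic character. The forecaster argued that the product would be less stable than the aromatic ether, and it expected a central transition state. The forecaster reasoned that the oxygen lone pairs would weaken O1-C9, so that bond should change ahead of C7-C5. It expected one continuous stage through a single transition state.

Now to the calculation. The level is B3LYP-D3(BJ)/def2-SVP in the gas phase and the energies are given in electronic energy, unless something else is named; a barrier is counted from the minimum at the reactant end of the path. By bond order is meant the Wiberg bond order in the IAO basis, by charge the IAO charge.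

On the climb, keep your eye on the bond that forms and the bond that breaks, C7-C5 and O1-C9. In the calculation, 25% into the stretch of the path in which the bonds change, the electronic energy at B3LYP-D3(BJ)/def2-SVP in the gas phase stands at 24.6 kcal/mol above the minimum at the reactant end of the path; C7-C5 is 2.45 Å long (bond order 0.12), O1-C9 is 1.77 Å long (0.67).

Where does the top of the climb lie, and how high is it? The transition state lies at 54% of the stretch of the path in which the bonds change. The climb comes out as a 32.8 kcal/mol barrier in electronic energy above the minimum at the reactant end of the path at B3LYP-D3(BJ)/def2-SVP in the gas phase. Beside it stands a 38.8 kcal/mol barrier in electronic energy above the minimum at the reactant end of the path at ωB97M-V/def2-TZVP//B3LYP-D3(BJ)/def2-SVP in the gas phase. On the height, the blind forecast of 36.0 kcal/mol for the barrier in electronic energy above the minimum at the reactant end of the path at B3LYP-D3(BJ)/def2-SVP in the gas phase lies 3.2 kcal/mol over the calculated value. The blind forecast that the transition state would be central holds: judged by how far the bond changes have come, the transition state is central.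

Which of the two bonds moves sooner? O1-C9 is half changed at 40% of the stretch of the path in which the bonds change, and C7-C5 is half changed at 61% of that stretch. At the transition state, O1-C9 is further along than C7-C5. For the sequence, the blind forecast that O1-C9 would change before C7-C5 along the path holds: along the path C7-C5 lags behind O1-C9.

Towards the product end, stay with the same two bonds and read each length beside its bond order. Here, 96% into the stretch of the path in which the bonds change, the electronic energy at B3LYP-D3(BJ)/def2-SVP in the gas phase stands at 18.6 kcal/mol above the minimum at the reactant end of the path; C7-C5 is 1.67 Å long (bond order 0.85), O1-C9 is 2.47 Å long (0.05). Over the stretch as a whole, the blind forecast that the path would run in one stage holds: along the path the bonds change in one stage.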